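What does this step do to its atoms, and what barrier does it have in each of the two calculations?

Take the groups on the reacting atoms straight from the drawing: `C[SiH:8](C)[O:5]/[CH:9]=[CH:1]\[CH:3]=[N:6]\c1ccccc1F>>C[SiH:8](C)[N:6](c1ccccc1F)/[CH:3]=[CH:1]\[CH:9]=[O:5]`. The step drawn here, read from left to right, is a 1,5-shift of a silyl group from oxygen to nitrogen.

In the reactant, Si8 bears two methyl groups and one hydrogen, and its remaining bond runs to O5. O5 is joined to C9, a carbon that carries one hydrogen and is double-bonded to C1. O5 and C3 stand cis across that double bond. C1 carries one hydrogen and is joined to C3, the imine carbon, which also carries one hydrogen. C3 is double-bonded to N6, and N6 bears a phenyl ring with a fluorine on the ortho carbon. The chain from O5 through C9, C1 and C3 to N6 has five atoms, with Si8 at its oxygen end.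

At silicon, N6-Si8 forms and O5-Si8 breaks. Along the chain, C1-C9 drops to a single bond, C3-C1 rises to a double bond, N6-C3 drops to a single bond, and C9-O5 rises to a double bond. In the product, N6 bears the silyl group, the fluorinated ring and C3, while C9 and O5 make up an aldehyde group. N6 and C9 stand cis across the new C3-C1 double bond.

Barriers from the reactant at its lowest located minimum, in electronic energy, in the gas phase, on geometries optimised at B3LYP-D3(BJ)/def2-SVP. Between B3LYP/def2-SVP and B3LYP-D3(BJ)/def2-SVP this step's barrier moves by -1.5 kcal/mol: from 8.4 kcal/mol to 6.9 kcal/mol. Over 64 steps of the class, computed alike, that change has a median of -1.5 kcal/mol; its middle eight tenths run from -4.2 kcal/mol to -0.7 kcal/mol: this step lies inside that span. The class moves by -1.5 kcal/mol in the median, by less than its allowance; on a single step the median may help or not; what carries over to a next step computed alike is the barrier at B3LYP/def2-SVP plus the class's median, with an allowance of 2.7 kcal/mol, as an estimate of the barrier at B3LYP-D3(BJ)/def2-SVP: the sum lay that near in eight of ten or more of the steps counted. Left as it stands, this step's 8.4 kcal/mol at B3LYP/def2-SVP lies 1.5 kcal/mol from its barrier at B3LYP-D3(BJ)/def2-SVP; the class's median added gives a sum of 6.9 kcal/mol, 0.0 kcal/mol away: within the allowance. This step belongs to the 64 steps counted.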